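Notes to self on this one, starting from the drawing alone. `COCC[N:3]1[C:5](=O)[N:8](CCOC)[C:7]1=O` is built on a four-membered ring. Going round it, the atoms are N3, C5, N8, C7, so nitrogen and carbon alternate. The ring bonds are N3-C5, C5-N8, N8-C7 and N3-C7, all single as drawn. C5 carries a carbonyl oxygen, and C7 carries a carbonyl oxygen. N3 bears a methoxyethyl chain, and N8 bears the same chain. Each of N3 and N8 sits between C5 and C7.

The step as drawn: `COCC[N:3]1[C:5](=O)[N:8](CCOC)[C:7]1=O>>COCC[N:3]=[C:5]=O.COCC[N:8]=[C:7]=O`. As drawn, from left to right, this step is an uncatalysed gas-phase cycloreversion of an isocyanate dimer (a 1,3-diazetidine-2,4-dione). The two fragments are the same molecule, one holding N3 and C5, the other holding N8 and C7.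

Two bonds break: N3-C7 and C5-N8. They are opposite edges of the ring. N3-C5 rises to a double bond, and N8-C7 rises to a double bond. C5 ends up doubly bonded to N3 and to its oxygen, and C7 ends up doubly bonded to N8 and to its oxygen. The chains stay on N3 and N8. What the drawing leaves open is the timing of those two breaks and the height of the climb.

Conventions for these notes: energies are given in electronic energy at B3LYP-D3(BJ)/def2-SVP in the gas phase, unless something else is named, and a barrier is counted from the minimum at the reactant end of the path. Also, by bond order is meant the Wiberg bond order in the IAO basis, by charge the IAO charge.

The two bonds to watch on the climb are N3-C7 and C5-N8. At 25% of the stretch of the path in which the bonds change the electronic energy at B3LYP-D3(BJ)/def2-SVP in the gas phase is 24.2 kcal/mol above the minimum at the reactant end of the path, with N3-C7 at 1.44 Å (bond order 0.91), C5-N8 at 1.78 Å (0.65).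

Do N3-C7 and C5-N8 change together, or one after the other? Along the path N3-C7 lags behind C5-N8. And where on the stretch does each bond reach the midpoint of its change? C5-N8 reaches half of its change at 37% of the stretch of the path in which the bonds change, and N3-C7 reaches half of its change at 65% of that stretch. The path has a single stage.

Now the saddle point. Where does the transition state lie? The transition state comes at 62% of the stretch of the path in which the bonds change. How much of the change in bond order has happened by then? The two breaking bonds have made 67% of their change in bond order at the transition state, on average: by that measure (under 40% early, over 60% late) it is late; where it lies on the way, in per cent of the stretch, is another measure. Which of the two breaking bonds has come further at that point? At the transition state, N3-C7 is less advanced than C5-N8. And how high is the saddle point? The calculation arrives at a barrier in electronic energy above the minimum at the reactant end of the path at B3LYP-D3(BJ)/def2-SVP in the gas phase that comes to 38.4 kcal/mol. Next to it stands a barrier in electronic energy above the minimum at the reactant end of the path at ωB97M-V/def2-TZVP//B3LYP-D3(BJ)/def2-SVP in the gas phase that comes to 38.8 kcal/mol.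

Back to N3-C7 and C5-N8 once more. At 76% of the stretch of the path in which the bonds change the electronic energy at B3LYP-D3(BJ)/def2-SVP in the gas phase is 35.9 kcal/mol above the minimum at the reactant end of the path, with N3-C7 at 1.88 Å (bond order 0.33), C5-N8 at 2.48 Å (0.04). At 76% of that stretch the path is not yet at its end: the energy there lies 25.6 kcal/mol above the minimum at the product end of the path. The step has a 10.3 kcal/mol reaction energy in electronic energy between the minima at the two ends of the path at B3LYP-D3(BJ)/def2-SVP in the gas phase.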